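What is "the barrier" of the step `C[S-:5].C#C[CH2:2][N+:6](C)(C)C>>C#C[CH2:2][S:5]C.C[N:6](C)C`, and in how many ways can it be quoted?

Two bonds change: S5-C2 forms and C2-N6 breaks. C2 is the methylene carbon that stands between the alkyne and N6. N6 carries three methyl groups and the positive charge, and S5 carries one methyl group and the negative charge. One molecule with a formal minus and one with a formal plus enter, and two molecules without formal charge leave. As drawn, from left to right, this step is a bimolecular nucleophilic substitution at an onium salt by an anion.

Three things stay open. How high is the saddle point above the two molecules apart? How high is it above the complex that the two form at the reactant end of the path? And what becomes of the barrier when the same structures are taken to other levels?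

An answer needs a stated convention: unless something else is named, an energy here is an electronic energy at ωB97M-V/def2-TZVP on geometries from B3LYP-D3(BJ)/ma-def2-SVP (with p functions on hydrogen) in a conductor-like polarizable continuum model of acetonitrile and a barrier is counted from the separated molecules; the geometries were optimised in that medium too. On that count the step has a barrier of 19.8 kcal/mol at ωB97M-V/def2-TZVP//B3LYP-D3(BJ)/ma-def2-SVP (with p functions on hydrogen) in a conductor-like polarizable continuum model of acetonitrile, in electronic energy, above the separated molecules.

The reactant end of the path is a starting point of its own, the minimum in which anion and cation lie as a complex. Seen from there, the same saddle point has a barrier of 27.7 kcal/mol at ωB97M-V/def2-TZVP//B3LYP-D3(BJ)/ma-def2-SVP (with p functions on hydrogen) in a conductor-like polarizable continuum model of acetonitrile, in electronic energy, above the complex of the two partners. On the distance between the two zeros, counted from the complex of the two partners the barrier in electronic energy at B3LYP-D3(BJ)/ma-def2-SVP (with p functions on hydrogen) in a conductor-like polarizable continuum model of acetonitrile is 6.8 kcal/mol higher than counted from the separated molecules. Keep basis-set superposition in mind: with a double-zeta basis, partners that sit close use each other's basis functions, so the complex and the saddle point both come out a few kcal/mol too low relative to the separated molecules.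

That leaves the level of theory. The structures stay as they are, and only the method that prices them changes from one entry to the next. Keeping the structures of the saddle point and of the minima on both sides as B3LYP-D3(BJ)/ma-def2-SVP (with p functions on hydrogen) gave them, the barrier in electronic energy above the separated molecules in a conductor-like polarizable continuum model of acetonitrile is 14.0 kcal/mol at B3LYP-D3(BJ)/ma-def2-SVP (with p functions on hydrogen), 14.0 kcal/mol at PBE0-D3(BJ)/def2-TZVP, 20.7 kcal/mol at ωB97X-D/def2-TZVP and 19.8 kcal/mol at ωB97M-V/def2-TZVP.

Last comes the place where the step leads. The sulfur of the anion is now bound to the methylene carbon in `C#CCSC`, and the nitrogen has left as `CN(C)C`. The step shows a reaction energy of -9.5 kcal/mol at B3LYP-D3(BJ)/ma-def2-SVP (with p functions on hydrogen) in a conductor-like polarizable continuum model of acetonitrile, in electronic energy, between the minima at the two ends of the path. The calculation gives a reaction energy of -12.7 kcal/mol at ωB97M-V/def2-TZVP//B3LYP-D3(BJ)/ma-def2-SVP (with p functions on hydrogen) in a conductor-like polarizable continuum model of acetonitrile, in electronic energy, between the minima at the two ends of the path.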